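`c1ccc(C/[C:9](=[O+:6]/[O-:5])[CH2:8]c2ccccn2)nc1`

Two methylene groups, each bearing a pyridine ring, flank the carbonyl oxide carbon C9 in the step as drawn: `c1ccc(C/[C:9](=[O+:6]/[O-:5])[CH2:8]c2ccccn2)nc1>>c1ccc(C/[C:9]([O:6][OH:5])=[CH:8]/c2ccccn2)nc1`. Each ring is bound through the ring carbon next to its nitrogen. One of the methylene carbons is C8, and H8 is one of its two hydrogens; the other methylene group carries no label. C9 has a double bond to O6, which bears a formal positive charge, and O6 is joined to the end oxygen O5, which bears a formal negative charge, leaving the molecule neutral overall. As drawn, from left to right, this step is a 1,4-shift of a hydrogen from the syn alkyl group of a carbonyl oxide to its end oxygen. The atoms C8, C9, O6 and O5 make a chain of four, and H8 stands on one end of that chain in the reactant and on the other end in the product. The H8-C8 bond breaks and the H8-O5 bond forms. The C9-O6 bond drops to a single bond, and C8-C9 rises to a double bond. New in the product are a hydroperoxide group on C9, ending in O5 with the former H8 on it, and an alkene at C8, which now bears one hydrogen beside its pyridine ring; neither oxygen carries a formal charge. Gas phase, electronic energies, barriers from the reactant at its lowest located minimum; the geometries come from B3LYP-D3(BJ)/def2-SVP. At M06-2X/def2-TZVP this step's barrier is 20.4 kcal/mol, at ωB97M-V/def2-TZVP 20.2 kcal/mol: a move by -0.2 kcal/mol. The class's own record, 52 steps computed alike: a median move of -1.0 kcal/mol, eight of ten from -1.2 kcal/mol to -0.7 kcal/mol: this step lies over the upper end of that span. For a next step of this class computed alike, add the class's median to its barrier at M06-2X/def2-TZVP and allow 0.3 kcal/mol either way for the barrier at ωB97M-V/def2-TZVP: in the class itself that held for eight of ten or more of the steps. With nothing added this step's barriers at M06-2X/def2-TZVP and at ωB97M-V/def2-TZVP lie 0.2 kcal/mol apart; once the median is added the distance is 0.8 kcal/mol (the sum: 19.4 kcal/mol): outside the allowance; here the barrier at M06-2X/def2-TZVP taken as it is lies nearer than the sum. This step is one of the 52 steps counted.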